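Notes to self on two sulfur dioxide extrusions. The acetoxymethyl member is drawn `CC(=O)OC[C:1]1=[CH:9][C@H:2](C)[S:4](=O)(=O)[CH2:6]1>>CC(=O)OC[C:1](/[CH:9]=[CH:2]/C)=[CH2:6].O=[S:4]=O`, and the dimethoxymethyl member is drawn `COC(OC)[C:1]1=[CH:9][C@H:2](C)[S:4](=O)(=O)[CH2:6]1>>COC(OC)[C:1](/[CH:9]=[CH:2]/C)=[CH2:6].O=[S:4]=O`. Reading the first reactant: the five-membered ring holds S4, C2, C9, C1 and C6, and the ring double bond is C1-C9. C2 carries the methyl group. C1 carries the varied group, and the two reactants differ in that group alone. In the acetoxymethyl member C1 bears a methylene that holds the ester oxygen; in the dimethoxymethyl member C1 bears a carbon with two methoxy groups.

What has to happen is plain from the drawing. C2-S4 and C6-S4 break, and sulfur dioxide leaves. C2-C9 rises to a double bond, C1-C6 rises to a double bond, and C9-C1 drops to a single bond. The varied group therefore sits on neither breaking bond: its atom C1 is joined to C6, which holds one of them.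

The forecaster reasoned that either group would act on the transition state only through the developing diene and through contact with the ring. The forecaster argued that the dimethoxymethyl group should be the stronger acceptor and take up more room. Its oxygen lone pairs might give weak help to a neighbouring electron-poor centre. The forecaster judged that these effects would largely cancel. The forecaster expected the two barriers to be about the same, with a slight gap between them.

What follows is electronic energy at ωB97M-V/def2-TZVP on geometries from B3LYP-D3(BJ)/def2-SVP in the gas phase wherever nothing else is named, with each barrier counted from the reactant at its lowest located minimum. On the two barriers side by side, the blind forecast that the two barriers would come out about the same does not hold: the barrier in electronic energy above the reactant at its lowest located minimum at ωB97M-V/def2-TZVP//B3LYP-D3(BJ)/def2-SVP in the gas phase for the dimethoxymethyl member, 32.4 kcal/mol, is higher than that for the acetoxymethyl member, 30.7 kcal/mol. As for the spacing, the blind forecast of 0.4 kcal/mol for the gap between the two barriers in electronic energy above the reactant at its lowest located minimum at ωB97M-V/def2-TZVP//B3LYP-D3(BJ)/def2-SVP in the gas phase came out 1.3 kcal/mol too small. Going from one member to the other, the barrier in electronic energy above the reactant at its lowest located minimum at ωB97M-V/def2-TZVP//B3LYP-D3(BJ)/def2-SVP in the gas phase of the dimethoxymethyl member lies 1.7 kcal/mol above that of the acetoxymethyl member.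

Next I look at each member's transition state, taking the two breaking bonds one at a time. C6-S4 is the bond on the carbon joined to C1, and C2-S4 is the bond on the carbon with the methyl group. How far has each one gone in each member? The bond orders are of Wiberg's kind, in the IAO basis, at B3LYP-D3(BJ)/def2-SVP. The two members are about the same in the mean share of their change in bond order that the two breaking bonds have made, the share of its change in bond order that C2-S4 has made, the share of its change in bond order that C6-S4 has made and the synchronicity, all at the transition state. Placed along the path, the transition state is central in both members.

The step ends at the diene plus sulfur dioxide, and the reaction energy in electronic energy between the separate, relaxed molecules of the two sides at ωB97M-V/def2-TZVP//B3LYP-D3(BJ)/def2-SVP in the gas phase for the acetoxymethyl member, 17.7 kcal/mol, is lower than that for the dimethoxymethyl member, 19.7 kcal/mol. Last entry for the pair: the barrier in electronic energy above the reactant at its lowest located minimum at B3LYP-D3(BJ)/def2-SVP in the gas phase for the dimethoxymethyl member, 19.9 kcal/mol, is higher than that for the acetoxymethyl member, 16.2 kcal/mol.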